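What sits on the reacting atoms, before anything is said about how they react? The step as drawn is `CCS[C@H]1C[C@@H:6]2[CH:2]=[N:8][C@@:1]1(C)[N:7]=[N:9]2>>CCS[C@H]1C[CH:6]=[CH:2][N:8]=[C:1]1C.[N:9]#[N:7]`. On the left, C1 carries a methyl group and is bonded to N7, to N8 and to a ring carbon that bears the ethylthio group. C6 carries one hydrogen and is bonded to N9, to C2 and to a ring methylene group. That methylene group links C6 to the carbon with the ethylthio group. C2 and N8 form an imine unit, and N7 and N9 form an azo bridge that spans C1 and C6. On the right, the ring has six atoms, one of them nitrogen, and dinitrogen stands as a separate molecule.

The step drawn here, read from left to right, is a retro-Diels-Alder loss of dinitrogen from the bicyclic adduct of an azine and an alkene.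

What must happen to the bonds? C1-N7 and N9-C6 break. N7-N9 rises to a triple bond. C1-N8 rises to a double bond, C6-C2 rises to a double bond, and C2-N8 drops to a single bond. That makes two bonds that break and four that change their order. The drawing alone gives no energy and no distance.

What could one say from the structures alone? The forecaster expected a single stage with no intermediate. The forecaster reasoned that C1-N7 would stretch ahead of N9-C6 because partial cleavage at the quaternary C1 should leave a well-stabilised tertiary centre. It thought that the secondary C6 would also gain from the neighbouring imine, but that this help would be weaker. The forecaster reasoned that the strong triple bond and the new conjugated azadiene would make the step strongly exothermic and would pull the transition state toward the reactant side. The forecaster argued that the bonds would need substantial stretching before the cage could open, and it judged the transition state to be central. Emerging conjugation and the tertiary bridgehead should stabilise the breaking bonds, and the forecaster concluded that this would keep the barrier down.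

Four things have to be known: how high the barrier is, where the transition state lies, in what sequence the two bonds break, and how many stages the path has. Each of these needs a statement from the calculation. Before any figure counts, the reader has to know what it is counted from. Barriers are counted from the minimum at the reactant end of the path; unless something else is named they are given in electronic energy, in the gas phase, at B3LYP-D3(BJ)/def2-SVP. And what does a bond order mean here? Bond orders are Wiberg bond orders in the IAO basis.

Where does the transition state lie? The transition state lies at 26% of the stretch of the path in which the bonds change. Inspect the two bonds that break: at 26% of the stretch of the path in which the bonds change the electronic energy at B3LYP-D3(BJ)/def2-SVP in the gas phase is 6.7 kcal/mol above the minimum at the reactant end of the path, with C1-N7 at 1.80 Å (bond order 0.57), N9-C6 at 1.83 Å (0.58).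

How high is that pass? The calculation gives a barrier in electronic energy above the minimum at the reactant end of the path at B3LYP-D3(BJ)/def2-SVP in the gas phase that comes to 6.7 kcal/mol. Beside it stands a barrier in electronic energy above the minimum at the reactant end of the path at ωB97M-V/def2-TZVP//B3LYP-D3(BJ)/def2-SVP in the gas phase that comes to 10.4 kcal/mol. The blind forecast of 29.0 kcal/mol for the barrier in electronic energy above the minimum at the reactant end of the path at B3LYP-D3(BJ)/def2-SVP in the gas phase came out 22.3 kcal/mol too high.

What of its place on the path? The blind forecast that the transition state would be central does not hold: judged by how far the bond changes have come, the transition state is early.

Do the two breaking bonds keep pace, or does one run ahead? N9-C6 and C1-N7 are about equally far along at the transition state. The progress of each bond can be checked over the stretch as well: N9-C6 reaches half of its change at 34% of the stretch of the path in which the bonds change, and C1-N7 reaches half of its change at 35% of that stretch. On the sequence, the blind forecast that C1-N7 would change before N9-C6 along the path does not hold: along the path N9-C6 and C1-N7 change together.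

How many stages does the whole path have? The forecast that the path would run in one stage holds: the path runs in one stage.

What do the same two bonds look like on the far side of the pass? At 74% of the stretch of the path in which the bonds change the electronic energy at B3LYP-D3(BJ)/def2-SVP in the gas phase is 13.5 kcal/mol below the minimum at the reactant end of the path, with C1-N7 at 2.25 Å (bond order 0.11), N9-C6 at 2.31 Å (0.11). At 74% of that stretch the path is not yet at its end: the energy there lies 21.8 kcal/mol above the minimum at the product end of the path. The step as a whole shows a -35.3 kcal/mol reaction energy in electronic energy between the minima at the two ends of the path at B3LYP-D3(BJ)/def2-SVP in the gas phase.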